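`COC(=O)[C:2]#[N+:6][N-:1]C.[CH2:9]=[CH2:3]`

Five atoms make up the ring in which the bonds change: C2, N6 and N1 on one partner, C3 and C9 on the other. Here is the reaction as drawn: `COC(=O)[C:2]#[N+:6][N-:1]C.[CH2:9]=[CH2:3]>>COC(=O)[C:2]1=[N:6][N:1](C)[CH2:3][CH2:9]1`. As drawn, from left to right, this step is a 1,3-dipolar cycloaddition of a nitrile imine to an alkene.

Take the left side one molecule at a time. In the nitrile imine `C[N-:1][N+:6]#[C:2]C(=O)OC` the chain runs from C2 through N6 to N1. C2 carries the methyl ester group, N6 carries a formal plus charge, and N1 carries a methyl group and a formal minus charge. C2-N6 is drawn as a triple bond and N1-N6 as a single bond. The alkene `[CH2:9]=[CH2:3]` has nothing on it but hydrogens: two methylene ends, C3 and C9, joined by a double bond.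

On the right stands `COC(=O)[C:2]1=[N:6][N:1](C)[CH2:3][CH2:9]1`, a five-membered ring with the ester group still on C2 and the methyl group still on N1. The formal charges are gone. Two bonds form, C2-C9 and N1-C3. C9-C3 drops to a single bond, and C2-N6 is drawn as a double bond in the ring.

So the drawing tells me what gets joined to what. The energy along the way takes a calculation. From here on, unless the sentence names something else, read every energy as electronic energy at B3LYP-D3(BJ)/def2-SVP in the gas phase and every barrier as measured from the complex of the two partners. When I talk about bonds, by bond order is meant the Wiberg bond order in the IAO basis.

The atoms to watch are the two pairs that have to meet: C2 with C9, and N1 with C3. Once 3% of the stretch of the path in which the bonds change lies behind, the electronic energy at B3LYP-D3(BJ)/def2-SVP in the gas phase has come to 3.3 kcal/mol above the complex of the two partners; C2-C9 measures 2.69 Å (bond order 0.06), N1-C3 measures 2.77 Å (0.06).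

Where does the transition state lie? The transition state comes at 31% of the stretch of the path in which the bonds change. The two forming bonds have made 21% of their change in bond order at the transition state, on average: by that measure (under 40% early, over 60% late) it is early; where it lies on the way, in per cent of the stretch, is another measure.

How high is the barrier for this pair of molecules? The calculation gives a 6.0 kcal/mol barrier at B3LYP-D3(BJ)/def2-SVP in the gas phase, in electronic energy, above the complex of the two partners. Beside it stands an 8.6 kcal/mol barrier at ωB97M-V/def2-TZVP//B3LYP-D3(BJ)/def2-SVP in the gas phase, in electronic energy, above the complex of the two partners. The path runs in one stage.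

Now look again at C2-C9 and N1-C3, the two bonds this whole step is about. Once 77% of the stretch of the path in which the bonds change lies behind, the electronic energy at B3LYP-D3(BJ)/def2-SVP in the gas phase has come to 23.8 kcal/mol below the complex of the two partners; C2-C9 measures 1.66 Å (bond order 0.89), N1-C3 measures 2.02 Å (0.70).

From the point at 77% of that stretch the energy has 40.8 kcal/mol yet to fall to the minimum at the product end of the path. For the step as a whole, the calculation puts down a reaction energy of -64.6 kcal/mol at B3LYP-D3(BJ)/def2-SVP in the gas phase, in electronic energy, between the minima at the two ends of the path.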